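In `C[C:4]#[N+:3][N-:8][C:9](C1OCCO1)=[CH2:6]>>C[C:4]1=[N:3][N:8]=[C:9](C2OCCO2)[CH2:6]1`, the one bond to be made is C4-C6, and no pair of atoms is parted outright. The step drawn here, read from left to right, is a 1,5-electrocyclisation of an N-vinyl nitrile imine. The left side is one molecule with a net charge of zero: N3 bears a formal positive charge and N8 a formal negative charge. The right side is one neutral molecule with no formal charges, and its new five-membered ring is built from C4, N3, N8, C9 and C6. C4-C6 forms between the nitrile carbon and the methylene end of the vinyl group. C4-N3, drawn as a triple bond on the left, drops to a double bond on the right. C9-C6 drops to a single bond. N8-C9 rises to a double bond. A methyl group stands on C4, and C4 has two bonded neighbours on the left and three on the right. C6 carries two hydrogens and is a terminal alkene carbon on the left, while on the right it is the saturated ring carbon. C9 carries the dioxolane ring, attached through the carbon that lies between the two ring oxygens. Energies, geometries and harmonic frequencies alike come from B3LYP-D3(BJ)/def2-SVP, gas phase; a reaction energy here is the product side's energy less the reactant side's, taken between the reactant and the product, each at its lowest located minimum; throughout this class one molecule becomes another. For this step the calculation gives a reaction energy of -38.0 kcal/mol in electronic energy and of -36.5 kcal/mol with zero-point energy: its correction is +1.5 kcal/mol. Zero-point energy is what vibrations hold even at absolute zero; the number of molecules stays the same, so no free motion is traded for vibration: the correction comes from vibrations that have grown stiffer or softer. Leaving the class aside and counting all 14,077 computed steps in which one molecule becomes another, none larger than 26 non-hydrogen atoms, the corrections have their median at 0.0 kcal/mol; -0.9 kcal/mol to +1.8 kcal/mol holds four in five; for any such step of a class not counted here the electronic reaction energy stands as the estimate; margin 1.8 kcal/mol. Narrowed to this class (133 counted steps) the median correction is +1.5 kcal/mol and four in five fall between +1.2 kcal/mol and +1.7 kcal/mol; the step told here stands inside that range. On a further step of the class the estimate of the reaction energy with zero-point energy is its electronic reaction energy plus 1.5 kcal/mol, give or take 0.3 kcal/mol, that range's farthest reach from its median; it is the correction's spread that the margin measures: how accurate the reaction energy is at this level is another matter. Here the rule by the count of molecules leaves -38.0 kcal/mol as it stands, and the calculation gives -36.5 kcal/mol: a gap of 1.5 kcal/mol, inside that rule's margin of 1.8 kcal/mol. With the class's median, -38.0 kcal/mol plus 1.5 kcal/mol, the estimate for this step, -36.5 kcal/mol, meets the computed value to the tenth; the nearer estimate is the class's. On the same geometries the more reliable ωB97M-V/def2-TZVP gives this step an electronic reaction energy of -49.0 kcal/mol.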